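How high is the barrier for this step, and how much does that number depend on the level of theory?

Start with the groups around the reacting atoms in `O=[C:3]=[C:1](F)F.FC(F)C[C:8]#[CH:7]>>O=[C:3]1[C:1](F)(F)[C:8](CC(F)F)=[CH:7]1`. In the left-hand molecule, C1 carries two fluorines and is double-bonded to C3, and C3 is double-bonded to the oxygen. In the right-hand molecule, C7 is the alkyne end with its hydrogen, while C8 carries a methylene group, and the neighbouring carbon of that group bears two fluorines of its own. Reading across to the right-hand side of the arrow, C1-C8 forms and C3-C7 forms. C1-C3 drops to a single bond, and C7-C8, drawn triple on the left, stands double on the right. The product is drawn with a four-membered ring that holds the carbonyl group, and both ketene fluorines stay on one ring carbon.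

The step drawn here, read from left to right, is a [2+2] cycloaddition of a ketene with an alkyne to a cyclobutenone.

The saddle point and the minima on both sides were optimised at B3LYP-D3(BJ)/def2-SVP, and each other level in this answer is a single point on those geometries. What follows is electronic energy at B3LYP-D3(BJ)/def2-SVP in the gas phase, with each barrier counted from the separated molecules, wherever nothing else is named.

So how high is the saddle point, and where does the product lie? The calculation finds a barrier of 2.6 kcal/mol at B3LYP-D3(BJ)/def2-SVP in the gas phase, in electronic energy, above the separated molecules. For the whole step, the same level has a -73.9 kcal/mol reaction energy at B3LYP-D3(BJ)/def2-SVP in the gas phase, in electronic energy, between the separate, relaxed molecules of the two sides.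

What do the other levels give for this one saddle point? Three of them share one basis set, so take those one after another.

The first of the three gives a barrier of 8.0 kcal/mol at M06-2X/def2-TZVP//B3LYP-D3(BJ)/def2-SVP in the gas phase, in electronic energy, above the separated molecules. Its figure for the whole step is a -69.9 kcal/mol reaction energy at M06-2X/def2-TZVP//B3LYP-D3(BJ)/def2-SVP in the gas phase, in electronic energy, between the separate, relaxed molecules of the two sides. Going from B3LYP-D3(BJ)/def2-SVP to M06-2X/def2-TZVP//B3LYP-D3(BJ)/def2-SVP, in electronic energy in the gas phase, raises the barrier, counted from the separated molecules, by 5.4 kcal/mol.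

The second has a barrier of 8.1 kcal/mol at ωB97M-V/def2-TZVP//B3LYP-D3(BJ)/def2-SVP in the gas phase, in electronic energy, above the separated molecules. Beside it stands a -73.4 kcal/mol reaction energy at ωB97M-V/def2-TZVP//B3LYP-D3(BJ)/def2-SVP in the gas phase, in electronic energy, between the separate, relaxed molecules of the two sides. Going from B3LYP-D3(BJ)/def2-SVP to ωB97M-V/def2-TZVP//B3LYP-D3(BJ)/def2-SVP, in electronic energy in the gas phase, raises the barrier, counted from the separated molecules, by 5.5 kcal/mol.

The third yields a barrier of 8.8 kcal/mol at ωB97X-D/def2-TZVP//B3LYP-D3(BJ)/def2-SVP in the gas phase, in electronic energy, above the separated molecules. The step here comes with a -73.5 kcal/mol reaction energy at ωB97X-D/def2-TZVP//B3LYP-D3(BJ)/def2-SVP in the gas phase, in electronic energy, between the separate, relaxed molecules of the two sides. Going from B3LYP-D3(BJ)/def2-SVP to ωB97X-D/def2-TZVP//B3LYP-D3(BJ)/def2-SVP, in electronic energy in the gas phase, raises the barrier, counted from the separated molecules, by 6.2 kcal/mol.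

One level remains, and it uses the same basis set as the geometry's own level. For the whole step it has a -83.2 kcal/mol reaction energy at PBE0-D3(BJ)/def2-SVP//B3LYP-D3(BJ)/def2-SVP in the gas phase, in electronic energy, between the separate, relaxed molecules of the two sides. Going from B3LYP-D3(BJ)/def2-SVP to PBE0-D3(BJ)/def2-SVP//B3LYP-D3(BJ)/def2-SVP, in electronic energy in the gas phase, lowers the barrier, counted from the separated molecules, by 1.5 kcal/mol.

Two starting points can be named for this saddle point, and the calculation has a barrier of 1.1 kcal/mol at PBE0-D3(BJ)/def2-SVP//B3LYP-D3(BJ)/def2-SVP in the gas phase, in electronic energy, above the separated molecules and a barrier of 5.3 kcal/mol at PBE0-D3(BJ)/def2-SVP//B3LYP-D3(BJ)/def2-SVP in the gas phase, in electronic energy, above the complex of the two partners. One caution: in a basis of this size each partner borrows the other's basis functions once the two are close, which lowers the complex and the transition state by a few kcal/mol against the separated molecules (basis-set superposition).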